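`COC(=O)C[N+:5](=[CH2:7])[O-:4].FC(F)[C:9]#[CH:1]>>COC(=O)C[N:5]1[CH2:7][C:9](C(F)F)=[CH:1][O:4]1`

`C1CC1[N+:5](=[CH2:7])[O-:4].FC(F)[C:9]#[CH:1]>>FC(F)[C:9]1=[CH:1][O:4][N:5](C2CC2)[CH2:7]1`

One class holds both reactions shown: taken from left to right as drawn, either one is a 1,3-dipolar cycloaddition of a nitrone to an alkyne.

The single change between the two structures is the group on N5: a (methoxycarbonyl)methyl group in the (methoxycarbonyl)methyl member, a cyclopropyl group in the cyclopropyl member. The left-hand side of each reaction holds two molecules. One is the nitrone, in which N5 bears a formal positive charge and has a double bond to the methylene carbon C7 and a single bond to O4, and O4 bears a formal negative charge. The other is the terminal alkyne, common to both members, with a triple bond between C9 and C1, a difluoromethyl group on C9 and a hydrogen on C1. The right-hand side of each reaction holds one molecule, with a five-membered ring of N5, C7, C9, C1 and O4 and no formal charges. Two bonds are new there: C7-C9 and O4-C1. C7-N5 drops to a single bond, and C9-C1 drops to a double bond. On the left-hand side the changed group sits directly on N5, an atom of the C7-N5 double bond. On the right-hand side it sits on N5 as a ring atom, next to C7 and O4, the atoms that carry the new bonds.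

The reaction energies compared are electronic ones, from the single level B3LYP-D3(BJ)/def2-SVP; which member has the lower, that is the more negative, reaction energy is said only for differences above 1.0 kcal/mol; either member's reaction energy is a difference between the separate, relaxed molecules of the two sides: right-hand side less left-hand side; the same structures, those optimised in the gas phase, are used in both media. In the gas phase, -60.7 kcal/mol is computed as the reaction energy of the (methoxycarbonyl)methyl member, -56.4 kcal/mol as that of the cyclopropyl member; the two differ by 4.3 kcal/mol, with the (methoxycarbonyl)methyl member the lower. The reaction energies in a conductor-like polarizable continuum model of acetonitrile are -55.2 kcal/mol (the (methoxycarbonyl)methyl member) and -52.6 kcal/mol (the cyclopropyl member); the (methoxycarbonyl)methyl member's reaction energy is the lower of the two, by 2.6 kcal/mol. Run the cyclopropyl member's reaction forwards and the (methoxycarbonyl)methyl member's backwards, on paper: the energy of that exchange is the cyclopropyl member's reaction energy less the (methoxycarbonyl)methyl member's. The (methoxycarbonyl)methyl member's reaction energy shifts by +5.5 kcal/mol between the gas phase and the conductor-like model of acetonitrile; the cyclopropyl member's shifts by +3.8 kcal/mol: the difference goes from +4.3 kcal/mol to +2.6 kcal/mol, a change of 1.7 kcal/mol. The count for this class covers 301 pairs built from 307 reactions: 0.4 kcal/mol is the median size of a difference's change, 5.4 kcal/mol that of a reaction energy's shift; in eight pairs out of ten the change is 1.0 kcal/mol or less; ranking is possible in the gas phase for 193 pairs: in the conductor-like model of acetonitrile the ranking comes out the same in 174, opposite in none, too close to call in 19; this pair is part of that count. For a pair of the class that was not counted, take the difference in the conductor-like model of acetonitrile to be its value in the gas phase: within 1.0 kcal/mol of that value eight times out of ten; of the 193 ranked pairs the ranking survives in 174; single reaction energies are shifted at least twice as much, 5.4 kcal/mol against 0.4 kcal/mol in the median; the 1.0 kcal/mol reflects how the differences scatter, not how accurate the continuum model is. Carried over unchanged, this pair's difference would be off by 1.7 kcal/mol, outside the 1.0 kcal/mol allowed; the (methoxycarbonyl)methyl member stays the lower member, in the gas phase and in the conductor-like model of acetonitrile.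

How often such an estimate holds was counted on some computed cases of the class; for further cases it may hold less often.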